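Begin at the reactant end of the path, before any bond has started to change. The step runs from left to right as `CC(C)[C:9]1=[C:5](Cl)[C:10](=[O:4])[C:1](=[O:2])[O:6]1>>CC(C)[C:9]([C:5](Cl)=[C:10]=[O:4])=[O:6].[C-:1]#[O+:2]`. As drawn, from left to right, this step is a loss of carbon monoxide from a furan-2,3-dione to an alpha-oxoketene.

What do you have at that end? You have one molecule, `CC(C)[C:9]1=[C:5](Cl)[C:10](=[O:4])[C:1](=[O:2])[O:6]1`, with a single ring of five atoms: O6, C1, C10, C5 and C9. Walk round it. O6 is the ring oxygen, joined to C9 on one side and to C1 on the other. C1 carries a carbonyl oxygen, O2, and is joined to C10. C10 carries a second carbonyl oxygen, O4, which makes C1 and C10 two neighbouring carbonyl carbons. C5 carries a chlorine atom. C9 carries an isopropyl group, and C5 and C9 share the one carbon-carbon double bond of the ring. None of the five ring atoms bears a hydrogen.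

And at the other end? There you have two molecules, `CC(C)[C:9](=[O:6])[C:5](Cl)=[C:10]=[O:4]` and `[C-:1]#[O+:2]`. Which bonds have to go? Two bonds break, O6-C1 and C1-C10, and both of them are bonds to C1. No new bond forms between atoms that were apart. With both bonds broken, C1 leaves with O2 as carbon monoxide, and the remaining atoms of the ring open into a chain.

What happens to the bonds that stay? C1-O2 rises to the triple bond drawn for carbon monoxide. O6-C9 rises to a double bond, which turns C9 into a ketone carbon. C5-C9 drops to a single bond. C10-C5 rises to a double bond. C10 keeps O4, and in the product C10 is joined by double bonds to both C5 and O4.

What do the reacting atoms bear along the way? The isopropyl group stands on C9, the carbon that takes up the double bond to O6. The chlorine atom stands on C5, the carbon between C9 and C10. Both groups are attached in the same way on the two sides of the arrow. C1 carries nothing beyond O2, O6 and C10.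

Where between these two ends does the saddle point lie?

At B3LYP-D3(BJ)/def2-SVP in the gas phase: electronic energies, counted from the minimum at the reactant end of the path; a bond's progress is the share made of its change in Wiberg bond order between the path's two ends. 30.7 kcal/mol up to the saddle point, +21.9 kcal/mol from end to end of the path. At the saddle point O6-C1 measures 2.16 Å (bond order 0.19) and C1-C10 measures 2.16 Å (bond order 0.29). The 158 steps of its class, computed alike, have a median of 69% for how far the two breaking bonds have come at the saddle point, and eight of ten lie between 65% and 74%; here it is 74% on the mean: this step lies at the upper edge of that span, within a point of its end. Halved at the median of their reaction energies, +18.8 kcal/mol, these steps show a median of 67% at the saddle points of the less uphill half and of 72% in the other half: in this class the bonds have come less far at the saddle points of the less uphill steps; this step is of the more uphill half. Three classes, computed alike and ordered by their median reaction energies, each with that median and, behind it, the median of how far the bonds have come at its saddle points: 273 steps of the kind a 1,3-dipolar cycloaddition of a nitrile imine to an alkene: -56.0 kcal/mol, 23%; 94 steps of the kind a six-electron ring closure of a dienylketene to a cyclohexa-2,4-dienone: -28.2 kcal/mol, 28%; this step's own class, 158 steps: +18.8 kcal/mol, 69%. Of every 100 steps of this step's class 78 have the bond in O6-C1's place further along at the saddle point, 0 the one in C1-C10's place, and in 22 the two are level or no call can be made; for this step no call can be made. On a next step of this step's class allow for 5 points to either side of the class's median: eight of ten or more of its steps lie within that; less far the less uphill that next step is.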